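`C/[C:1](CC#N)=[S+:4]\[O-:2].FC(F)(F)[C:3]#[CH:8]>>C[C@@:1]1(CC#N)[S:4][O:2][C:3](C(F)(F)F)=[CH:8]1`

`C/[C:1](C1OCCO1)=[S+:4]\[O-:2].FC(F)(F)[C:3]#[CH:8]>>C[C@@:1]1(C2OCCO2)[S:4][O:2][C:3](C(F)(F)F)=[CH:8]1`

As drawn, from left to right, either reaction is a 1,3-dipolar cycloaddition of a sulfine (a thiocarbonyl oxide) to an alkyne.

Same in both the cyanomethyl member and the 1,3-dioxolan-2-yl member: the alkyne, the sulfine core and the methyl group on C1. The alkyne is terminal: C3 carries a trifluoromethyl group, C8 carries a hydrogen, and the two are joined by a triple bond. In the sulfine, C1 is double-bonded to S4 and S4 is bonded to O2; S4 has the formal plus charge, O2 the formal minus charge.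

Two bonds form, the same two in both members: C1-C8 and O2-C3. The hydrogen-bearing alkyne carbon goes to C1, and the carbon with the trifluoromethyl group goes to O2. C1-S4 drops to a single bond. C8-C3 drops to a double bond. Nothing breaks as drawn, and every atom of both reactants ends up in the product.

The one group that changes sits directly on C1, an atom that takes on a new bond. In the cyanomethyl member it is a methylene carbon carrying a cyano group. In the 1,3-dioxolan-2-yl member it is a saturated five-membered ring with two oxygens, attached through the ring carbon between them.

Each product is a neutral five-membered ring of C1, S4, O2, C3 and C8. C1 is now a saturated stereocentre bearing the methyl group, the varied group, S4 and C8.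

At 1.0 kcal/mol or less a gap counts as too close to call; the geometries come from B3LYP-D3(BJ)/def2-SVP for both kinds of energy, the harmonic frequencies from the same level; either member's barrier starts from the separated molecules; the numbers compared are barriers at B3LYP-D3(BJ)/def2-SVP in the gas phase; a zero-point-corrected energy holds the electronic energy and the zero-point energy of the harmonic vibrations.

In electronic energy, the cyanomethyl member has a barrier of 12.7 kcal/mol and the 1,3-dioxolan-2-yl member one of 10.7 kcal/mol: the two lie 2.0 kcal/mol apart, and the 1,3-dioxolan-2-yl member has the lower barrier.

In the zero-point-corrected energy the calculation gives 13.6 kcal/mol for the cyanomethyl member and 11.6 kcal/mol for the 1,3-dioxolan-2-yl member: the 1,3-dioxolan-2-yl member has the lower one, by 2.0 kcal/mol.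

The barriers move by +0.9 kcal/mol for the cyanomethyl member and by +0.9 kcal/mol for the 1,3-dioxolan-2-yl member between electronic energy and the zero-point-corrected energy: taken as the 1,3-dioxolan-2-yl member's barrier less the cyanomethyl member's, the gap is -2.0 kcal/mol before the change and after, no move to the tenth.

Taking the counted pairs of the class together, 562 pairs of 457 reactions, the median size of a barrier's move is 1.0 kcal/mol, that of a gap's move 0.1 kcal/mol; 0.3 kcal/mol or less holds for eight of ten gaps; among the 276 pairs with a called gap in electronic energy the order is the same in the zero-point-corrected energy for 256, the other way round for none and too close to call for 20; this pair is among those counted.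

For a further pair of this class, what the gap is in electronic energy serves as the estimate in the zero-point-corrected energy, and 0.3 kcal/mol is what eight of ten keep within; a single barrier is another matter: its median move, 1.0 kcal/mol, is at least twice the gap's, 0.1 kcal/mol; the 0.3 kcal/mol comes from the spread of the gaps' moves and holds nothing of the error of the harmonic treatment.

This pair's own move of the gap, 0.0 kcal/mol, lies within the 0.3 kcal/mol of eight in ten; and the order stands: the lower barrier is the 1,3-dioxolan-2-yl member's in electronic energy and in the zero-point-corrected energy.

How often such an estimate holds was counted on some computed cases of the class; for further cases it may hold less often.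

The def2-SVP basis is too small for the bonds of oxidised sulfur. On the same geometries the more reliable ωB97M-V/def2-TZVP gives electronic barriers of 21.9 kcal/mol for the cyanomethyl member and 20.6 kcal/mol for the 1,3-dioxolan-2-yl member.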